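`O=C(c1ccc([C:1]#[N+:4][S-:8])cc1)C(F)(F)F.Br[C:6]#[CH:9]>>O=C(c1ccc(-[c:1]2[n:4][s:8][c:6](Br)[cH:9]2)cc1)C(F)(F)F`

`COCc1ccc([C:1]#[N+:4][S-:8])cc1.Br[C:6]#[CH:9]>>COCc1ccc(-[c:1]2[n:4][s:8][c:6](Br)[cH:9]2)cc1`

One class holds both reactions shown: taken from left to right as drawn, either one is a 1,3-dipolar cycloaddition of a nitrile sulfide to an alkyne.

Both reactions use the same alkyne, with bromine on C6 and hydrogen on C9, and the same reacting chain of C1, N4 and S8 hanging off a benzene ring. On the left-hand side of each reaction stand two separate molecules: the alkyne and an aryl nitrile sulfide, in which C1 is triple-bonded to N4, N4 carries a formal plus charge and S8 a formal minus charge. On the right-hand side stands one molecule, a bromo-substituted isothiazole whose five-membered ring is made of C1, N4, S8, C6 and C9. The right-hand side has two bonds that the left-hand side lacks: C1-C9 and S8-C6. C1-N4 and C9-C6, drawn triple on the left, are drawn as ring bonds on the right, and the formal charges on N4 and S8 are gone.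

One group is changed. The trifluoroacetyl member has a ketone carbonyl on the benzene ring, its carbon bonded to a trifluoromethyl group. The methoxymethyl member has at the same ring position a methylene group bonded through oxygen to a methyl group. On both sides of both reactions this group stands further off, on the ring carbon para to the one bearing C1, with the whole benzene ring between it and C1.

The four reaction energies are electronic energies, computed at B3LYP-D3(BJ)/def2-SVP; lower means further towards the negative; at 1.0 kcal/mol or less apart, two reaction energies are too close to call; the four numbers rest on the structures optimised in the gas phase; for both members the reaction energy is taken between the separate, relaxed molecules of the two sides, right-hand side less left-hand side.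

For the reaction energy in the gas phase the calculation returns -85.2 kcal/mol for the trifluoroacetyl member and -83.9 kcal/mol for the methoxymethyl member: the trifluoroacetyl member is lower in reaction energy by 1.3 kcal/mol.

In a conductor-like polarizable continuum model of acetonitrile the trifluoroacetyl member shows a reaction energy of -82.3 kcal/mol, the methoxymethyl member one of -80.2 kcal/mol; the two differ by 2.1 kcal/mol, with the trifluoroacetyl member the lower.

The methoxymethyl member's reaction energy less the trifluoroacetyl member's equals the energy of an exchange on paper, in which the methoxymethyl member's reaction runs forwards and the trifluoroacetyl member's backwards.

Putting the conductor-like model of acetonitrile in place of the gas phase shifts the trifluoroacetyl member's reaction energy by +2.9 kcal/mol and the methoxymethyl member's by +3.7 kcal/mol; that takes the difference from +1.3 kcal/mol to +2.1 kcal/mol: a change of 0.8 kcal/mol.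

In this class, where 363 pairs of 281 reactions are counted, 0.4 kcal/mol is the median size of a difference's change, 3.5 kcal/mol that of a reaction energy's shift; in eight pairs out of ten the change is 1.0 kcal/mol or less; ranking is possible in the gas phase for 186 pairs: in the conductor-like model of acetonitrile the ranking comes out the same in 168, opposite in 6, too close to call in 12; this pair is part of that count.

Given a further pair from this class, carry the difference in the gas phase over unchanged; eight times out of ten the difference in the conductor-like model of acetonitrile lies within 1.0 kcal/mol of that; the lower member stays the lower in 168 of 186 pairs that can be ranked; for a single reaction energy the median shift is 3.5 kcal/mol, two times the difference's 0.4 kcal/mol or more; the counts compare one setting with the other and give no verdict on the continuum model.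

The rule, applied to this pair, misses by 0.8 kcal/mol, within the 1.0 kcal/mol allowed; in the gas phase as in the conductor-like model of acetonitrile, the lower reaction energy belongs to the trifluoroacetyl member.

How often such an estimate holds was counted on some computed cases of the class; for further cases it may hold less often.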